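Bonds to make and break, read off the drawing: `C=CC[N+:9](=[CH2:1])[O-:4].C[Se][CH:3]=[CH2:7]>>C=CC[N:9]1[CH2:1][C@H:3]([Se]C)[CH2:7][O:4]1`. The step drawn here, read from left to right, is a 1,3-dipolar cycloaddition of a nitrone to an alkene. C1-C3 and O4-C7 are the two bonds to make; C1-N9 drops to a single bond and C3-C7 drops to a single bond. The nitrone `C=CC[N+:9](=[CH2:1])[O-:4]` has its positive charge on N9, which is double-bonded to the methylene carbon C1, singly bonded to O4 with its negative charge, and also carries an allyl group. The partner `[CH2:7]=[CH:3][Se]C` is a vinyl selenide: C3 bears the methylseleno group and one hydrogen, and C7 is the terminal methylene end of the double bond. At the saddle point the reacting atoms form a ring of five atoms, endo with the methylseleno group as reference. New in the product `C=CC[N:9]1[CH2:1][C@H:3]([Se]C)[CH2:7][O:4]1` is a five-membered ring with oxygen and nitrogen adjacent; N9 and O4 now bear no formal charge, and C3, a drawn stereocentre, has the methylseleno group between its ring neighbours C1 and C7. The two barriers told here count from the separated molecules; in this class two molecules meet at the saddle point; all at B3LYP-D3(BJ)/def2-SVP in the gas phase, the geometries and harmonic frequencies too. The zero-point energy is the vibrational energy left at absolute zero; the saddle point's share less the starting point's is added to the electronic barrier. This step has an electronic barrier of 6.4 kcal/mol; with zero-point energy it stands at 7.9 kcal/mol: a correction of +1.5 kcal/mol. 319 steps counted for the class: a median correction of +1.6 kcal/mol, four in five between +1.2 kcal/mol and +1.9 kcal/mol; this step's correction lies inside that range. A margin of 0.4 kcal/mol around the electronic barrier plus 1.6 kcal/mol took in at least four in five of these steps: keep it for a further step. Applied here the rule yields 8.0 kcal/mol, the calculation 7.9 kcal/mol; that leaves 0.1 kcal/mol, which is inside the margin.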